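`COC(OC)[C:6]1=[C:8](C#N)[C@@H:3]2O[C@H:9]1[CH:4]=[CH:7]2`

Do C3-C7 and C9-C4 really have to break in `COC(OC)[C:6]1=[C:8](C#N)[C@@H:3]2O[C@H:9]1[CH:4]=[CH:7]2>>COC(OC)[c:6]1[c:8](C#N)[cH:3]o[cH:9]1.[CH:7]#[CH:4]`, and what becomes of the fragments?

As drawn, from left to right, this step is a retro-Diels-Alder loss of an alkyne from a 7-oxanorbornadiene to a furan.

Yes, those are the two bonds that are gone on the product side, and they are the only drawn connections lost: the product side joins no pair of atoms that started apart. The reactant, `COC(OC)[C:6]1=[C:8](C#N)[C@H:3]2[CH:7]=[CH:4][C@@H:9]1O2`, is a six-membered carbon ring spanned by one oxygen bridge. That oxygen links C3 and C9, each of which carries one hydrogen. C3 is also bonded to C7 and C8, and C9 to C4 and C6. C4 and C7 each carry one hydrogen and share a double bond, while C6 and C8 share the other double bond. C6 bears the dimethoxymethyl group, and C8 bears the cyano group. Cutting C3-C7 and C9-C4 frees the two-carbon unit of C4 and C7, which leaves as ethyne, `C#C`, with a triple bond between those atoms. The other product, `COC(OC)[c:6]1[cH:9]o[cH:3][c:8]1C#N`, is a furan, with a five-membered ring of four carbons and one oxygen. In it C3-C8 and C6-C9 rise to double bonds, and C8-C6 drops to a single bond. C3 and C9 are stereocentres in the reactant and doubly bonded ring carbons in the furan.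

The comparison is of electronic energies in the gas phase; one set of geometries, optimised at B3LYP-D3(BJ)/def2-SVP, serves both levels; a reaction energy is the difference between the separate, relaxed molecules of the two sides. From M06-2X/def2-TZVP to ωB97M-V/def2-TZVP this step's reaction energy goes from 14.6 kcal/mol to 18.9 kcal/mol; the shift is +4.3 kcal/mol. Over 242 counted steps of this class, the median shift is +4.5 kcal/mol, with eight of ten between +3.7 kcal/mol and +5.5 kcal/mol; this step is among those counted and lies inside that span. As to a further step of the class, the reaction energy at ωB97M-V/def2-TZVP is estimated as the one at M06-2X/def2-TZVP plus 4.5 kcal/mol, give or take 1.0 kcal/mol (how far the span above reaches from its median); that margin is on the change of level alone. For this step the rule yields 14.6 kcal/mol plus 4.5 kcal/mol, that is 19.1 kcal/mol; at ωB97M-V/def2-TZVP the calculation gives 18.9 kcal/mol; the difference, 0.2 kcal/mol, is inside the margin.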